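We begin with nothing on the board but the drawn structures. The forecaster pictured an isopropyl group walking along a chain: the forecaster thought of an internal substitution at a saturated carbon. Here is the reactant with its labels, `C[CH:6](C)[NH:7]/[C:3](N)=[N:5]\[C-:2]=[NH2+]`, and here the product, `[H]/[N:7]=[C:3](N)/[N:5]=[C:2](/N)[CH:6](C)C`. We read off the drawing that C6 carries two methyl groups and is bonded to N7. N7 is bonded to C3, C3 to N5, and N5 to C2, which bears the formal negative charge next to the positively charged nitrogen. In the product the formal charges are gone. The C6-C2 bond forms and the C6-N7 bond breaks, and the reacting atoms make a ring of five atoms at the transition state.

Now the reasoning. The forecaster argued that the carbon with the negative charge would be a strong nucleophile. It reasoned that cancelling the formal charges should release energy, and that this should pull the saddle point somewhat toward the reactant side. Against that, the forecaster judged that a nitrogen leaving group on a secondary carbon would be reluctant, and that the small cyclic arrangement should align the attack from the back poorly. The forecaster concluded that these two pulls would leave bond making and bond breaking roughly balanced. It expected the breaking bond to be clearly stretched and the forming bond to be still long. The barrier was expected to follow from that same weighing of release against poor alignment.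

That is all one can do with a marker in hand, so we turn to the optimised saddle point, and we begin with its geometry. The bond to the nitrogen starts from a C6-N7 distance of 1.47 Å at the reactant end of the path. At the saddle the calculation finds a C6-N7 distance of 2.15 Å at the transition state. The forecast of 2.00 Å for C6-N7 is 0.15 Å shorter than the calculated value and counts as a hit. Then the other side of C6, where the optimised structure has a C6-C2 distance of 2.49 Å. On this contact, the forecast of 2.25 Å for C6-C2 is 0.24 Å shorter than the calculated value. For scale, the finished bond shows a C6-C2 distance of 1.53 Å at the product end of the path.

Lengths tell us where the atoms are; for how much bonding is left we need a definition: by bond order is meant the Wiberg bond order in the IAO basis, by charge the IAO charge, at B3LYP-D3(BJ)/def2-SVP. With that in hand we get a C6-C2 bond order of 0.37 at the transition state and a C6-N7 bond order of 0.38. Counted as progress, C6-C2 stands at 36% of its change in bond order, and C6-N7 stands at 61% of its change in bond order. We also note that on average the two forming and breaking bonds stand at 49% of their change in bond order. As to where the saddle lies along the way, the blind forecast that the transition state would be central holds: the saddle point is central.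

The motion across the saddle belongs to a single imaginary frequency of 480i cm-1, and of the stretching of the two forming and breaking bonds in the imaginary mode, C6-N7 makes up 79%. The calculation also says that the path has a single stage.

What remains is the height. A convention before any energy goes on the board: unless something else is named, an energy here is an electronic energy at ωB97M-V/def2-TZVP on geometries from B3LYP-D3(BJ)/def2-SVP in the gas phase, and a barrier is counted from the minimum at the reactant end of the path. Between the two ends we have a reaction energy of -34.0 kcal/mol in electronic energy between the minima at the two ends of the path at ωB97M-V/def2-TZVP//B3LYP-D3(BJ)/def2-SVP in the gas phase. For the climb to the five-atom ring the computed result is a barrier in electronic energy above the minimum at the reactant end of the path at ωB97M-V/def2-TZVP//B3LYP-D3(BJ)/def2-SVP in the gas phase that comes to 56.2 kcal/mol. Set beside that number, the blind forecast of 32.0 kcal/mol for the barrier in electronic energy above the minimum at the reactant end of the path at ωB97M-V/def2-TZVP//B3LYP-D3(BJ)/def2-SVP in the gas phase lies 24.2 kcal/mol under the calculated value.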